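`C[N@@H+:6](c1cccc(Cl)c1)[BH3-:7].O=[C:3]=[O:1]`

N6 bears a methyl group, a meta-chlorophenyl group and the hydrogen H6, and it is bonded to B7. B7 carries H7 and two further hydrogens. N6 has the formal positive charge and B7 the formal negative one. The partner is carbon dioxide, with C3 between O1 and a second oxygen. The reaction as drawn is `C[N@@H+:6](c1cccc(Cl)c1)[BH3-:7].O=[C:3]=[O:1]>>C[N:6](c1cccc(Cl)c1)[BH2:7].O=[CH:3][OH:1]`. As drawn, from left to right, this step is a transfer of two hydrogens from an amine borane to carbon dioxide. H6-N6 and B7-H7 break, while H6-O1 and H7-C3 form.

The forecaster reasoned that the aryl ring would draw density from N6 and make H6 more acidic. The same withdrawal should leave B7 less electron rich and its hydride less willing to leave. The forecaster judged the hydride transfer to be the more demanding half of the motion, since carbon dioxide should be a weak hydride acceptor. Bending carbon dioxide and stretching B7-H7 should add to the barrier. The forecaster thought that making formic acid from carbon dioxide would be slightly uphill. Forming the aminoborane should be mildly downhill, and the forecaster expected the two to cancel roughly and leave the step marginally downhill.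

One convention applies: the setting, unless another is named: electronic energy, ωB97M-V/def2-TZVP//B3LYP-D3(BJ)/def2-SVP, the gas phase, with a barrier measured from the separated molecules. Counted that way, the step has a barrier of 23.3 kcal/mol at ωB97M-V/def2-TZVP//B3LYP-D3(BJ)/def2-SVP in the gas phase, in electronic energy, above the separated molecules. The blind forecast of 29.0 kcal/mol for the barrier in electronic energy above the separated molecules at ωB97M-V/def2-TZVP//B3LYP-D3(BJ)/def2-SVP in the gas phase turned out 5.7 kcal/mol too high.

The two partners also form a complex, and from that minimum the climb comes out as a barrier of 29.0 kcal/mol at ωB97M-V/def2-TZVP//B3LYP-D3(BJ)/def2-SVP in the gas phase, in electronic energy, above the complex of the two partners. Counted from the complex of the two partners the barrier in electronic energy at B3LYP-D3(BJ)/def2-SVP in the gas phase is 7.8 kcal/mol higher than counted from the separated molecules. One caution: in a basis of this size each partner borrows the other's basis functions once the two are close, which lowers the complex and the transition state by a few kcal/mol against the separated molecules (basis-set superposition).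

The level of theory is the next thing to vary. Level after level on the same structures (the saddle point and the minima on both sides, from B3LYP-D3(BJ)/def2-SVP), the barrier in electronic energy above the separated molecules in the gas phase reads 15.3 kcal/mol at B3LYP-D3(BJ)/def2-SVP, 22.4 kcal/mol at B3LYP/6-31G(d), 20.9 kcal/mol at M06-2X/6-31G(d), 13.8 kcal/mol at PBE0-D3(BJ)/def2-SVP and 23.3 kcal/mol at ωB97M-V/def2-TZVP. Taking the shifts one at a time, with B3LYP-D3(BJ)/def2-SVP as the reference, B3LYP/6-31G(d)//B3LYP-D3(BJ)/def2-SVP gives a barrier, counted from the separated molecules, that is 7.1 kcal/mol higher, in electronic energy in the gas phase. In the second comparison, with B3LYP-D3(BJ)/def2-SVP as the reference, M06-2X/6-31G(d)//B3LYP-D3(BJ)/def2-SVP gives a barrier, counted from the separated molecules, that is 5.6 kcal/mol higher, in electronic energy in the gas phase. In the third, with B3LYP-D3(BJ)/def2-SVP as the reference, PBE0-D3(BJ)/def2-SVP//B3LYP-D3(BJ)/def2-SVP gives a barrier, counted from the separated molecules, that is 1.5 kcal/mol lower, in electronic energy in the gas phase.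

Where the step leads comes last. The path has a reaction energy of 2.1 kcal/mol at B3LYP-D3(BJ)/def2-SVP in the gas phase, in electronic energy, between the minima at the two ends of the path. It also has a reaction energy of 2.8 kcal/mol at ωB97M-V/def2-TZVP//B3LYP-D3(BJ)/def2-SVP in the gas phase, in electronic energy, between the minima at the two ends of the path. The step closes on a reaction energy of -2.0 kcal/mol at ωB97M-V/def2-TZVP//B3LYP-D3(BJ)/def2-SVP in the gas phase, in electronic energy, between the separate, relaxed molecules of the two sides. The blind forecast of -1.0 kcal/mol for the reaction energy in electronic energy between the separate, relaxed molecules of the two sides at ωB97M-V/def2-TZVP//B3LYP-D3(BJ)/def2-SVP in the gas phase turned out 1.0 kcal/mol too high, which counts as a hit.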